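What sits at the reacting atoms in `N#CC[C:1]#[CH:4].C[S:2][OH:5]>>C[S@@:2]([C:1](CC#N)=[CH2:4])=[O:5]`? On the alkyne, C4 carries one hydrogen, and C1 carries a methylene group that leads on to the cyano group. On the other molecule, S2 carries a methyl group and O5, and O5 carries H5. As drawn, from left to right, this step is a syn addition of a sulfenic acid to an alkyne over five centres, giving the vinyl sulfoxide. Which bonds change? The O5-H5 bond breaks, and H5 ends up on the terminal carbon, where the new C4-H5 bond forms. At the inner carbon, the C1-S2 bond forms. C4-C1 is drawn triple in the alkyne and double in the product. What is new in the product? C4 is a methylene end, C1 bears S2, and O5, free of hydrogen, is drawn doubly bonded to the sulfur. Electronic energies in the gas phase, barriers from the separated molecules; both levels on geometries from B3LYP-D3(BJ)/def2-SVP. Between B3LYP-D3(BJ)/def2-SVP and ωB97M-V/def2-TZVP this step's barrier moves by +6.1 kcal/mol: from 4.5 kcal/mol to 10.6 kcal/mol. In its class 338 steps are computed alike, median move +6.1 kcal/mol; the middle eight tenths reach from +5.4 kcal/mol to +6.8 kcal/mol: this step lies inside that span. The ωB97M-V/def2-TZVP barrier of a next step computed alike is estimated from its B3LYP-D3(BJ)/def2-SVP barrier by adding the class's median, and 0.7 kcal/mol is the allowance: no fewer than eight of ten counted steps lay within the allowance. Two distances for this step: 6.1 kcal/mol between its barriers at B3LYP-D3(BJ)/def2-SVP and at ωB97M-V/def2-TZVP as they stand, 0.0 kcal/mol once the median is added (10.6 kcal/mol): the latter is within the allowance. This step is itself among the 338 steps counted.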